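Drawn out, the step reads `O(c1c(O)cc(-c2cc(c3c(o2)cc(cc3O)O)=O)c(Cc2ccc(cc2)C)[c:4]1)C[CH:8]=[CH2:9]>>c1c(C)ccc(c1)Cc1c(-c2oc3cc(O)cc(O)c3c(c2)=O)cc(O)c2[c:4]1[CH2:9][CH:8]CO2`. In the reactant C4 is a ring carbon with an open valence. One neighbour of C4 is the ring carbon that bears the methylbenzyl group, and the other is the ring carbon that bears the allyloxy oxygen. At the tip of that allyl group stand C8 and C9, joined by the double bond, with C9 as the methylene end.

Read left to right, the step is a six-membered ring closure by an aryl radical on an allyl group.

Which bonds change? C9-C4 forms, and C9-C8 drops to a single bond. In the product the open valence sits on C8, inside the new ring.

What might one foresee from these structures alone? The forecaster reasoned that an aryl sigma radical is very reactive, and that trading a pi bond for a strong sigma bond gives a strongly exothermic step. The forecaster concluded that the transition state should be early. The forecaster reasoned that additions between two molecules have low barriers. Bending the tether toward the in-plane orbital at C4 should cost some extra energy. The forecaster expected a long forming bond at that early transition state. The ring constraint should shorten it a little against an addition between two molecules.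

How long are the bonds in the calculation? The new ring bond appears as C9-C4 at 2.32 Å at the transition state and C9-C4 at 1.52 Å at the path's end. The blind guess of 2.31 Å for C9-C4 in the transition structure is 0.01 Å shorter than the calculated value. The bond between the alkene carbons appears as C9-C8 at 1.32 Å at the path's start, C9-C8 at 1.34 Å in the transition state and C9-C8 at 1.48 Å at the product end.

How high is the climb, and what is the reaction energy? The neural network potential OrbMol v2 supplied both geometries and energies. Counting starts at the path's first minimum, in gas-phase electronic energy. The calculated step has a 6.9 kcal/mol barrier. The blind guess of 8.0 kcal/mol for the barrier lies 1.1 kcal/mol over the calculated value. For the whole step the computation shows a reaction energy that comes to -37.8 kcal/mol from the first minimum to the last. The path started from a single starting conformer. The potential stands in for ωB97M-V with def2-TZVPD.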